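In `COc1cc[nH:8][c:7](=[O:4])c1` the hydrogen H8 stands on the ring nitrogen N8, and the neighbouring ring carbon C7 carries O4 as a doubly bonded oxygen. N8 and O4 are thus separated by C7 alone. A methoxy group stands on the ring carbon that is separated from C7 by one further carbon, and it holds none of the reacting atoms. The second molecule, `[OH2:5]`, brings O5 and H5. The reaction as drawn is `COc1cc[nH:8][c:7](=[O:4])c1.[OH2:5]>>COc1cc[n:8][c:7]([OH:4])c1.[OH2:5]`. As drawn, from left to right, this step is a tautomerisation by a 1,3-proton shift over one relay molecule. Reading the two sides against each other, H8-N8 and O5-H5 break, while H8-O5 and O4-H5 form. C7-O4 drops to a single bond. O5 leaves with H8 in place of H5, and O4 ends up carrying the former H5.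

Three questions are open. How high does the saddle point of this step stand? From which starting point is that height counted? How far does the figure move when the geometries stay as they are and only the level of the energy changes?

A height needs a convention: the level here is ωB97M-V/def2-TZVP//B3LYP-D3(BJ)/ma-def2-SVP (with p functions on hydrogen) in a conductor-like polarizable continuum model of water and the kind of energy electronic energy, save where another is named; a barrier is measured from the separated molecules; the geometries were optimised in that medium too. The calculation places the step at a barrier of 11.1 kcal/mol above the separated molecules, in electronic energy at ωB97M-V/def2-TZVP//B3LYP-D3(BJ)/ma-def2-SVP (with p functions on hydrogen) in a conductor-like polarizable continuum model of water.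

The two molecules also meet in a complex at the reactant end of the path, and that minimum is a starting point of its own. Counted from there, the same saddle point carries a barrier of 16.9 kcal/mol above the complex of the two partners, in electronic energy at ωB97M-V/def2-TZVP//B3LYP-D3(BJ)/ma-def2-SVP (with p functions on hydrogen) in a conductor-like polarizable continuum model of water. How far apart do the two zeros lie at the level of the geometries? Counted from the complex of the two partners the barrier in electronic energy at B3LYP-D3(BJ)/ma-def2-SVP (with p functions on hydrogen) in a conductor-like polarizable continuum model of water is 6.2 kcal/mol higher than counted from the separated molecules. One caution: in a basis of this size each partner borrows the other's basis functions once the two are close, which lowers the complex and the transition state by a few kcal/mol against the separated molecules (basis-set superposition).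

The zero is one thing that varies; the method is another. Now the structures are held fixed and the separated molecules serve as the zero throughout. On the geometries optimised at B3LYP-D3(BJ)/ma-def2-SVP (with p functions on hydrogen), the saddle point's and those of the minima on both sides, the barrier in electronic energy above the separated molecules in a conductor-like polarizable continuum model of water comes to 9.6 kcal/mol at B3LYP-D3(BJ)/ma-def2-SVP (with p functions on hydrogen), 10.1 kcal/mol at B3LYP-D3(BJ)/def2-TZVP, 10.0 kcal/mol at M06-2X/def2-TZVP, 12.7 kcal/mol at ωB97X-D/def2-TZVP and 11.1 kcal/mol at ωB97M-V/def2-TZVP.

That leaves the product end of the path, with `COc1ccnc(O)c1` and `O`. The step ends with a 5.0 kcal/mol reaction energy between the minima at the two ends of the path, in electronic energy at ωB97M-V/def2-TZVP//B3LYP-D3(BJ)/ma-def2-SVP (with p functions on hydrogen) in a conductor-like polarizable continuum model of water. The geometry's own level gives a 6.6 kcal/mol reaction energy between the minima at the two ends of the path, in electronic energy at B3LYP-D3(BJ)/ma-def2-SVP (with p functions on hydrogen) in a conductor-like polarizable continuum model of water.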